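`CCC[c:6]1[cH:5][cH:8][cH:2][c:10]([O:1][CH2:3][CH:7]=[CH2:11])[cH:4]1`

On the ring of this aryl ether, C10 bears the oxygen O1 and C6 bears a propyl group, while C4, which carries one hydrogen, stands between them. O1 is joined to the methylene carbon C3 of an allyl chain, whose double bond runs from C7 to the terminal carbon C11. The step is drawn as `CCC[c:6]1[cH:5][cH:8][cH:2][c:10]([O:1][CH2:3][CH:7]=[CH2:11])[cH:4]1>>CCC[C:6]1=[CH:5][CH:8]=[CH:2][C:10](=[O:1])[C@@H:4]1[CH2:11][CH:7]=[CH2:3]`. In this drawing C4-C11 forms and O1-C3 breaks in the same step. C10-O1 rises to a double bond, C3-C7 rises to a double bond, and C7-C11 drops to a single bond. In the drawn product, C4 carries a hydrogen and the allyl chain, now attached through C11, and C10 is a carbonyl carbon. The step drawn here, read from left to right, is a Claisen-type [3,3]-sigmatropic rearrangement of an allyl vinyl or allyl aryl ether, sulfide or amine.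

The forecaster reasoned that giving up the aromatic ring would be the main cost of the step and that this cost would push the barrier up. It argued that the aryl ether oxygen would also be a poor leaving partner. The forecaster judged that the transition state should then be late, past the midpoint of the path. C4-C11 was expected to form ahead of the loss of O1-C3, with bond making leading bond breaking. The whole change should run in a single stage, with one transition state and no intermediate.

The energies discussed from here on share one convention: unless something else is named, an energy here is an electronic energy at B3LYP-D3(BJ)/def2-SVP in the gas phase and a barrier is counted from the minimum at the reactant end of the path. Likewise, the bond orders are of Wiberg's kind, in the IAO basis.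

Where does the transition state lie? 54% of the stretch of the path in which the bonds change lies before the transition state. The bonds to look at in this region are C4-C11 and O1-C3. The point at 50% of the stretch of the path in which the bonds change has an electronic energy at B3LYP-D3(BJ)/def2-SVP in the gas phase of 33.3 kcal/mol above the minimum at the reactant end of the path, with 2.24 Å for C4-C11 (bond order 0.32), 2.07 Å for O1-C3 (0.35).

How high is the climb? The calculation gives a barrier of 39.2 kcal/mol at ωB97M-V/def2-TZVP//B3LYP-D3(BJ)/def2-SVP in the gas phase, in electronic energy, above the minimum at the reactant end of the path. Beside it stands a barrier of 33.4 kcal/mol at B3LYP-D3(BJ)/def2-SVP in the gas phase, in electronic energy, above the minimum at the reactant end of the path. The blind forecast of 32.0 kcal/mol for the barrier in electronic energy above the minimum at the reactant end of the path at B3LYP-D3(BJ)/def2-SVP in the gas phase lies 1.4 kcal/mol under the calculated value and counts as a hit.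

Turning to the position of the saddle point, the blind forecast that the transition state would be late does not hold: at the transition state the two forming and breaking bonds stand, on average, at 54% of their change in bond order; under 40% counts as early and over 60% as late, so it is central; the per cent of the stretch measures something else, the place on the way.

Do the two bonds change together or one after the other? O1-C3 is half changed at 40% of the stretch of the path in which the bonds change, while C4-C11 is half changed at 62% of that stretch. At the transition state, O1-C3 is further along than C4-C11. Concerning the sequence, the blind forecast that C4-C11 would change before O1-C3 along the path does not hold: along the path C4-C11 lags behind O1-C3.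

As for the number of stages, the forecast that the path would run in one stage holds: the path has a single stage.

The same two bonds, C4-C11 and O1-C3, are then the ones to look at. The point at 96% of the stretch of the path in which the bonds change has an electronic energy at B3LYP-D3(BJ)/def2-SVP in the gas phase of 19.5 kcal/mol above the minimum at the reactant end of the path, with 1.67 Å for C4-C11 (bond order 0.85), 2.47 Å for O1-C3 (0.05).

The path goes on beyond the point at 96% of that stretch: the energy there is still 8.1 kcal/mol above the minimum at the product end of the path. The step carries an 11.4 kcal/mol reaction energy at B3LYP-D3(BJ)/def2-SVP in the gas phase, in electronic energy, between the minima at the two ends of the path.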